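Notes on `c1csc(c1)-c1n[c:8]([Cl:9])c2c(n1)n(cn2)Cc1ccccc1.n1[n-:7]ccc1>>[Cl-:9].c1ccc(s1)-c1n[c:8](c2ncn(c2n1)Cc1ccccc1)-[n:7]1nccc1`: C8-N7 has to form and Cl9-C8 has to break. What happens here is an attack of an anion on a halogen-bearing aromatic carbon.

Read the drawing. The substrate is a six-membered ring with two ring nitrogens, fused to a five-membered ring that also has two nitrogens. C8 is bonded to a ring nitrogen, to a carbon shared by both rings, and to Cl9. A thiophene ring stands on the carbon between the two nitrogens of the six-membered ring, and a benzyl group stands on a nitrogen of the five-membered ring. Neither group is on C8 itself. In the pyrazolide, N7 bears the formal negative charge and has the ring's other nitrogen as a neighbour. The substrate is neutral, so the one negative charge of the reactants ends up on Cl9, as chloride, in the products.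

Open for me: how long are the two bonds at the saddle point? In the reactant, the optimised structure shows Cl9-C8 at 1.74 Å at the reactant end. The saddle point shows lengths of 2.04 Å for C8-N7 and 1.76 Å for Cl9-C8 at the saddle.

Next, what do those lengths mean in bond orders? A note on terms: the charges and the Wiberg bond orders are from GFN2-xTB. The saddle point has C8-N7 with a bond order of 0.36 at the saddle, and Cl9-C8 with a bond order of 0.92.

Which partner gives electrons here? The pyrazolide has given up charge at the saddle point, and the substrate has taken up charge at the saddle point.

How high is this saddle point, then? To fix the terms, values are gas-phase electronic energy, measured from the two partners' complex, where nothing else is named. Both energies and geometries are those of the neural network potential OrbMol v2. This step has a 13.8 kcal/mol barrier. A single starting conformer underlies the barrier.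

And on the product side? The optimised product structure has C8-N7 of length 1.41 Å at the path's end. For the whole step, the computation shows a -34.4 kcal/mol reaction energy, between the two end minima, with the products still together as one complex. The potential was trained to match ωB97M-V in def2-TZVPD. The energy of the saddle point was lowered by three tenths of a kcal/mol, a correction fitted to DFT on similar steps.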